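What sits at the reacting atoms? Look at the reaction as drawn, `C/[N:4]=[CH:2]/[O:1][c:6]1ccc(F)cn1>>C[N:4]([CH:2]=[O:1])[c:6]1ccc(F)cn1`, and you find a methyl group on N4, one hydrogen on C2, and a pyridine ring joined through C6 to O1. The step drawn here, read from left to right, is a Chapman rearrangement. Read the reactant along its chain: C6, O1, C2, N4. C6-O1 and O1-C2 are single bonds, and C2-N4 is a double bond. What surrounds C6? The ring has six atoms, five carbons and one nitrogen. That nitrogen is a direct neighbour of C6, and fluorine stands on the ring carbon opposite C6. Between which atoms do the bonds change? C6-O1 breaks and C6-N4 forms, as C6 passes from O1 to N4. O1-C2 rises to a double bond, and C2-N4 drops to a single bond. What do you have in the product? You have a formamide, with three carbons on N4: the methyl carbon, C2 and C6. No structure was relaxed in a solvent model: each such model acts on the gas-phase geometries as they are; the level is B3LYP-D3(BJ)/def2-SVP throughout, and the kind of energy is electronic; the zero of every barrier is the reactant at its lowest located minimum. This step's barrier is 41.1 kcal/mol in the gas phase and 38.6 kcal/mol in a conductor-like polarizable continuum model of acetonitrile; the shift with the change of medium is -2.5 kcal/mol. In the class as counted, 151 steps, the same change of medium shifts the barrier by -2.1 kcal/mol in the median, and by -3.5 kcal/mol to -1.1 kcal/mol in eight of ten; this step, itself counted, lies within that span. If a further step of this class is in question, take 2.1 kcal/mol off the value in the gas phase, and the result estimates that step's barrier in the conductor-like model of acetonitrile, the margin being 1.4 kcal/mol, the span's greatest distance from the median; the margin is as wide as the shift scatters in the class and says nothing of a model's accuracy; with 1.4 kcal/mol of margin on 2.1 kcal/mol, eight cases of ten share the sign of the shift, while its size runs from -3.5 kcal/mol to -1.1 kcal/mol. For the step at hand, 41.1 kcal/mol less 2.1 kcal/mol gives 39.0 kcal/mol; the barrier computed in the conductor-like model of acetonitrile is 38.6 kcal/mol, a distance of 0.4 kcal/mol, inside the margin; with nothing taken off the gap would be 2.5 kcal/mol.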